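Notes to self, one saddle point at several levels. In `[O:6]=[C:4]=CCl` the chlorine sits on the carbon next to C4, and C4 carries the double bond to O6. In `O=[C:5]=[CH:8]C(F)(F)F` the trifluoromethyl group sits directly on C8, and C8 is double-bonded to C5, which also carries its own oxygen. So each reacting pair has a substituted carbon in it or next to it, one being C8 itself and one a neighbour of C4.

As drawn, from left to right, this step is a [2+2] cycloaddition of two ketenes to a 4-alkylidene beta-lactone (the diketene type).

Reading the drawing: C8-C4 forms as a new bond, and C5-O6 forms as a new bond. C8-C5 drops to a single bond, and C4-O6 drops to a single bond. The drawn product `O=[C:5]1[O:6]/[C:4](=C/Cl)[C@H:8]1C(F)(F)F` has a four-membered ring of C5, O6, C4 and C8. The chlorine ends up on the carbon outside the ring that is double-bonded to C4, and the trifluoromethyl group stays on C8.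

The saddle point and the minima on both sides were optimised at B3LYP-D3(BJ)/def2-SVP. Every other level here is a single point on those geometries, so the structures stay as they are from now on and only the energy method changes. How high is the barrier at the geometry's own level? What does each of the other levels give for the same saddle point? And how far does each of those numbers sit from the geometry's own value?

For the energies, unless something else is named, an energy here is an electronic energy at B3LYP-D3(BJ)/def2-SVP in the gas phase, and a barrier is counted from the separated molecules. The calculation gives the step a 20.7 kcal/mol barrier in electronic energy above the separated molecules at B3LYP-D3(BJ)/def2-SVP in the gas phase. The opening single point yields a 19.0 kcal/mol barrier in electronic energy above the separated molecules at B3LYP-D3(BJ)/6-31G(d)//B3LYP-D3(BJ)/def2-SVP in the gas phase. Next in line comes a 24.2 kcal/mol barrier in electronic energy above the separated molecules at M06-2X/def2-TZVP//B3LYP-D3(BJ)/def2-SVP in the gas phase. Then there is a 22.9 kcal/mol barrier in electronic energy above the separated molecules at ωB97M-V/def2-TZVP//B3LYP-D3(BJ)/def2-SVP in the gas phase. The remaining level gives a 22.8 kcal/mol barrier in electronic energy above the separated molecules at ωB97X-D/def2-SVP//B3LYP-D3(BJ)/def2-SVP in the gas phase.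

Now the other end of the step: the drawn four-membered ring against the two separate ketenes. What does each level give for that difference? The geometry's own level has a reaction energy of -32.5 kcal/mol in electronic energy between the separate, relaxed molecules of the two sides at B3LYP-D3(BJ)/def2-SVP in the gas phase. The single points, in the same order, start with a reaction energy of -34.1 kcal/mol in electronic energy between the separate, relaxed molecules of the two sides at B3LYP-D3(BJ)/6-31G(d)//B3LYP-D3(BJ)/def2-SVP in the gas phase. Next comes a reaction energy of -30.2 kcal/mol in electronic energy between the separate, relaxed molecules of the two sides at M06-2X/def2-TZVP//B3LYP-D3(BJ)/def2-SVP in the gas phase. Then there is a reaction energy of -31.4 kcal/mol in electronic energy between the separate, relaxed molecules of the two sides at ωB97M-V/def2-TZVP//B3LYP-D3(BJ)/def2-SVP in the gas phase. The remaining level has a reaction energy of -37.0 kcal/mol in electronic energy between the separate, relaxed molecules of the two sides at ωB97X-D/def2-SVP//B3LYP-D3(BJ)/def2-SVP in the gas phase.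

Back to the barrier, and to the distance of each level from the geometry's own, in the same order again. To start, in electronic energy in the gas phase, the change from B3LYP-D3(BJ)/def2-SVP to B3LYP-D3(BJ)/6-31G(d)//B3LYP-D3(BJ)/def2-SVP lowers the barrier, counted from the separated molecules, by 1.8 kcal/mol. Next, in electronic energy in the gas phase, the change from B3LYP-D3(BJ)/def2-SVP to M06-2X/def2-TZVP//B3LYP-D3(BJ)/def2-SVP raises the barrier, counted from the separated molecules, by 3.4 kcal/mol. Then, in electronic energy in the gas phase, the change from B3LYP-D3(BJ)/def2-SVP to ωB97M-V/def2-TZVP//B3LYP-D3(BJ)/def2-SVP raises the barrier, counted from the separated molecules, by 2.2 kcal/mol. And for the remaining level, in electronic energy in the gas phase, the change from B3LYP-D3(BJ)/def2-SVP to ωB97X-D/def2-SVP//B3LYP-D3(BJ)/def2-SVP raises the barrier, counted from the separated molecules, by 2.1 kcal/mol.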